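Look at the step as drawn, because everything today starts there: `C1C[N+:5]([O-:4])=[CH:9]C1.FC[C:7]#[CH:8]>>FC[C:7]1=[CH:8][O:4][N:5]2CCC[C@H:9]21`. Which bonds have to be made, and which broken? Two bonds form, C9-C7 and O4-C8. C9-N5 drops to a single bond. C7-C8, a triple bond in the alkyne on the left, stands as a double bond in the product. Does anything break outright? Read the drawing and you find O4 still on N5. In the product, O4, N5, C9, C7 and C8 make a ring of five atoms, and that ring shares C9-N5 with the ring of five atoms drawn on the left. C7 carries the fluoromethyl group, and C8 carries its hydrogen.

As drawn, from left to right, this step is a 1,3-dipolar cycloaddition of a nitrone to an alkyne.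

At the saddle point the reacting atoms form a ring of five atoms. That saddle point and the minima on both sides were optimised at B3LYP-D3(BJ)/def2-SVP, and every other level you meet today is a single point on those geometries. So what do you want to know? How high is the barrier at the geometry's own level? What does each other level give for this same saddle point? And how far does each value stand from the geometry's own?

One convention before any number: unless something else is named, an energy here is an electronic energy at B3LYP-D3(BJ)/def2-SVP in the gas phase and a barrier is counted from the separated molecules.

Start at home, where the calculation has a barrier of 4.6 kcal/mol above the separated molecules, in electronic energy at B3LYP-D3(BJ)/def2-SVP in the gas phase. Now the single points. With another basis set on the same method, you have a barrier of 10.8 kcal/mol above the separated molecules, in electronic energy at B3LYP-D3(BJ)/def2-TZVP//B3LYP-D3(BJ)/def2-SVP in the gas phase. The next level on our list brings a barrier of 11.0 kcal/mol above the separated molecules, in electronic energy at B3LYP/6-31G(d)//B3LYP-D3(BJ)/def2-SVP in the gas phase. With the basis set of the geometry's level and another method, you have a barrier of 3.4 kcal/mol above the separated molecules, in electronic energy at PBE0-D3(BJ)/def2-SVP//B3LYP-D3(BJ)/def2-SVP in the gas phase. Our final level contributes a barrier of 11.5 kcal/mol above the separated molecules, in electronic energy at ωB97X-D/6-311+G(d,p)//B3LYP-D3(BJ)/def2-SVP in the gas phase.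

What about the reaction energies? Take the levels in the same order. The geometry's own level has a -53.7 kcal/mol reaction energy between the separate, relaxed molecules of the two sides, in electronic energy at B3LYP-D3(BJ)/def2-SVP in the gas phase. The single point with the other basis set brings a -45.5 kcal/mol reaction energy between the separate, relaxed molecules of the two sides, in electronic energy at B3LYP-D3(BJ)/def2-TZVP//B3LYP-D3(BJ)/def2-SVP in the gas phase. Next on the list stands a -48.8 kcal/mol reaction energy between the separate, relaxed molecules of the two sides, in electronic energy at B3LYP/6-31G(d)//B3LYP-D3(BJ)/def2-SVP in the gas phase. Then you have a -60.4 kcal/mol reaction energy between the separate, relaxed molecules of the two sides, in electronic energy at PBE0-D3(BJ)/def2-SVP//B3LYP-D3(BJ)/def2-SVP in the gas phase. The final level contributes a -51.3 kcal/mol reaction energy between the separate, relaxed molecules of the two sides, in electronic energy at ωB97X-D/6-311+G(d,p)//B3LYP-D3(BJ)/def2-SVP in the gas phase.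

Back to the barrier, then: how far does each single point stand from home? Keep the same order of levels. Here is the first of the four: set against B3LYP-D3(BJ)/def2-SVP, B3LYP-D3(BJ)/def2-TZVP//B3LYP-D3(BJ)/def2-SVP raises the barrier, counted from the separated molecules, by 6.2 kcal/mol; both barriers are in electronic energy in the gas phase. For the next level on the list, set against B3LYP-D3(BJ)/def2-SVP, B3LYP/6-31G(d)//B3LYP-D3(BJ)/def2-SVP raises the barrier, counted from the separated molecules, by 6.4 kcal/mol; both barriers are in electronic energy in the gas phase. Turn to the other method on the home basis set, and set against B3LYP-D3(BJ)/def2-SVP, PBE0-D3(BJ)/def2-SVP//B3LYP-D3(BJ)/def2-SVP lowers the barrier, counted from the separated molecules, by 1.2 kcal/mol; both barriers are in electronic energy in the gas phase. For the final level, set against B3LYP-D3(BJ)/def2-SVP, ωB97X-D/6-311+G(d,p)//B3LYP-D3(BJ)/def2-SVP raises the barrier, counted from the separated molecules, by 6.9 kcal/mol; both barriers are in electronic energy in the gas phase.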